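A: The reactant, `CO[C@H:6]1[C:1](=O)[CH:9]=[C:3]1CC(C)C`, has a four-membered ring. Around that ring, C6 carries a methoxy group and a hydrogen and is a stereocentre as drawn. Next to it stands C1, the carbonyl carbon. C9 carries a hydrogen and is double-bonded to C3, and C3 carries an isobutyl group and is bonded to C6.

B: So the two substituents sit on the two carbons joined by C3-C6, with the carbonyl carbon on the other side of C6?

A: Yes. The reaction as drawn, with labels on the reacting atoms, is `CO[C@H:6]1[C:1](=O)[CH:9]=[C:3]1CC(C)C>>CO/[CH:6]=[C:3](\CC(C)C)[CH:9]=[C:1]=O`. As drawn, from left to right, this step is an electrocyclic ring opening of a cyclobutenone to a vinylketene.

B: Which bonds change between the two sides?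

A: C1-C6 breaks. C1-C9 rises to a double bond. C3-C6 rises to a double bond. C9-C3 drops to a single bond. On the right-hand side, C1 carries two double bonds, one to oxygen and one to C9, and the methoxy group and the isobutyl group stand on the two carbons of the new double bond C3-C6. C6 is no longer a stereocentre there.

B: What stays open, then? Does the path run in a single stage or in several? Where does the transition state lie? How high is the barrier, and how do the two ends of the path compare in energy?

A: Start with the course of the path. The path has a single stage. C1-C6 is the one ring bond that breaks, and its length and bond order are what I follow along it. The bond orders are of Wiberg's kind, in the IAO basis. Unless something else is named, an energy here is an electronic energy at B3LYP-D3(BJ)/def2-SVP in the gas phase, and a barrier is counted from the minimum at the reactant end of the path.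

B: Where on the path does the top of the climb stand?

A: In the calculation, the transition state lies at 60% of the stretch of the path in which the bonds change.

B: What does the bond between the carbonyl carbon and the methoxy-bearing carbon look like at that point?

A: On the computed path, 60% into the stretch of the path in which the bonds change, the electronic energy at B3LYP-D3(BJ)/def2-SVP in the gas phase stands at 20.9 kcal/mol above the minimum at the reactant end of the path; C1-C6 is 2.08 Å long (bond order 0.42).

B: And where does C1-C6 reach the middle of its change?

A: C1-C6 reaches half of its change at 57% of the stretch of the path in which the bonds change.

B: Then how does the transition state stand, measured against the bond changes as a whole?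

A: Judged by how far the bond changes have come, the transition state is central.

B: Give me the height of the climb.

A: The climb comes out as a barrier of 20.9 kcal/mol in electronic energy above the minimum at the reactant end of the path at B3LYP-D3(BJ)/def2-SVP in the gas phase, and beside it stands a barrier of 24.0 kcal/mol in electronic energy above the minimum at the reactant end of the path at ωB97M-V/def2-TZVP//B3LYP-D3(BJ)/def2-SVP in the gas phase.

B: Now move on past the transition state, toward the product side. What remains of the bond between C1 and C6 at the point furthest along the stretch?

A: On the computed path, 98% into the stretch of the path in which the bonds change, the electronic energy at B3LYP-D3(BJ)/def2-SVP in the gas phase stands at 8.3 kcal/mol above the minimum at the reactant end of the path; C1-C6 is 2.48 Å long (bond order 0.09). At 98% of that stretch the path is not yet at its end: the energy there lies 11.5 kcal/mol above the minimum at the product end of the path. The step comes out with a reaction energy of -3.2 kcal/mol in electronic energy between the minima at the two ends of the path at B3LYP-D3(BJ)/def2-SVP in the gas phase.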